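The reactant `C[N:7](O)[C@:4]1(N)C[C:6](=O)[O:5]1` is a four-membered lactone. Its ring holds O5, the carbonyl carbon C6, a methylene carbon and C4. Outside the ring, C4 carries a primary amino group and the nitrogen N7, and N7 in turn carries a methyl group and a hydroxyl group. C6 has its exocyclic carbonyl oxygen and is bonded to O5. The product `C[N:7](O)[C:6](=O)C[C:4](N)=[O:5]` is an open chain in which the same methylene carbon sits between two carbonyl carbons.

Setting the two drawings side by side gives the list of changes. N7-C4 breaks. C6-O5 breaks, which opens the ring. N7-C6 forms, so that the nitrogen with its methyl and hydroxyl groups is bonded to the former lactone carbonyl carbon. C4-O5 rises to a double bond, so C4 with its amino group is the carbon of a primary amide in the product. The four reacting atoms N7, C4, O5 and C6 make up a ring of four at the saddle point.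

From the structures alone, the forecaster reasoned that the lone pair of N7 attacks the carbonyl carbon and pushes O5 off. It reasoned that attack by nitrogen should come first, so that the new bond to nitrogen would be partly made while the carbon-oxygen bond of the ring would only have begun to stretch. The forecaster therefore expected the forming bond to be the further along of the two when judged by bond order. For the barrier, the forecaster argued that three bonds changing at once in a compact arrangement should cost energy. It thought that the opening of the small ring and the amino group on C4 would moderate this cost.

The geometry of the saddle point is the place to look next. The calculation gives N7-C4 at 1.61 Å and C6-O5 at 2.01 Å and N7-C6 at 1.93 Å at the transition state. On the forming bond: the forecast of 1.95 Å for N7-C6 is 0.02 Å longer than the calculated value and counts as a hit. On the breaking bond of the ring: the forecast of 1.80 Å for C6-O5 is 0.21 Å shorter than the calculated value.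

Lengths of bonds between different elements are awkward to set against each other, and bond orders serve for that purpose; the bond orders are of Wiberg's kind, in the IAO basis and the charges are IAO charges, at B3LYP-D3(BJ)/def2-SVP on the data set's geometries. The calculation gives an N7-C6 bond order of 0.42 at the transition state and a C6-O5 bond order of 0.34. For the other two bonds of the four-membered ring of reacting atoms it gives an N7-C4 bond order of 0.72 and a C4-O5 bond order of 1.13. Among the two breaking bonds, the bond order of N7-C4 at the transition state, 0.72, is larger than that of C6-O5, 0.34. Each bond order can be expressed as a share of the change between reactant and product: C6-O5 stands at 69% of its change in bond order at the transition state, N7-C6 stands at 36% of its change in bond order, and N7-C4 stands at 31% of its change in bond order. On the two bonds at C6: the blind forecast that N7-C6 would be further along than C6-O5 at the transition state does not hold: C6-O5 is further along than N7-C6 at the transition state. On the two bonds at N7: N7-C6 and N7-C4 are about equally far along at the transition state. Where does the charge sit when the ring bond to oxygen has changed to this extent? The calculation puts a charge of -0.61 e on O5 at the transition state and a charge of 0.48 e on C6. Over all three bonds, the three forming and breaking bonds have made 45% of their change in bond order on average, and the saddle point is central.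

The remaining questions concern energy, and what follows is electronic energy at B3LYP-D3/TZVP in the gas phase wherever nothing else is named, with each barrier counted from the reactant as the data set optimised it on its own. The energies are the RGD1 data set's own, at B3LYP-D3/TZVP; the set assigned the saddle point to this reaction with a trained classifier and reports no path followed from it at a DFT level; bond orders and charges are ours, at B3LYP-D3(BJ)/def2-SVP on the data set's geometries. The data set lists this step in the opposite direction: the side told here as the reactant is the one that it lists as the product, and the barrier told here is counted from the data set's own energies of the saddle point and of that side. For the height of the saddle point the calculation gives a barrier in electronic energy at B3LYP-D3/TZVP in the gas phase (above the reactant as the data set optimised it on its own) that comes to 47.3 kcal/mol. On this height: the blind forecast of 28.0 kcal/mol for the barrier in electronic energy at B3LYP-D3/TZVP in the gas phase (above the reactant as the data set optimised it on its own) lies 19.3 kcal/mol under the calculated value. How do the lactone and the open chain compare? The calculation gives a reaction energy in electronic energy at B3LYP-D3/TZVP in the gas phase (between the molecules of the two sides, each as the data set optimised it on its own) that comes to -31.5 kcal/mol. For the way back, from the open chain to the lactone, the calculation gives a reverse barrier of 78.8 kcal/mol in electronic energy at B3LYP-D3/TZVP in the gas phase (above the product as the data set optimised it on its own).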